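Look at what sits around the reacting atoms in `CC1(C)[CH:5]=[CH:4][CH:7]=[CH:8]1.C[C:9](C)=[S:1]>>CC1(C)[C@@H:5]2[CH:4]=[CH:7][C@H:8]1[S:1][C:9]2(C)C`. In the diene `CC1(C)[CH:5]=[CH:4][CH:7]=[CH:8]1`, the two end carbons, C5 and C8, each carry one hydrogen. Both are bonded to the same ring carbon, and that carbon bears two methyl groups. In `C[C:9](C)=[S:1]`, C9 carries two methyl groups of its own, and S1 is bonded only to C9, by a double bond. So each new bond has a carbon with two methyl groups right beside it or at one end of it.

Reading across the arrow, C5-C9 forms and C8-S1 forms. C9-S1 drops to a single bond, C5-C4 and C7-C8 drop to single bonds, and C4-C7 rises to a double bond. As drawn, from left to right, this step is a hetero-Diels-Alder reaction of a diene with a thiocarbonyl compound.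

A chemist planning this step wants one figure for the climb, and that raises some questions. How high is the saddle point? What does the figure depend on, when the structures stay as they are? And where does the path end up?

Energies are given in electronic energy at ωB97M-V/def2-TZVP//B3LYP-D3(BJ)/def2-SVP in the gas phase and a barrier is counted from the separated molecules, unless something else is named. On that footing, the step has a barrier that comes to 15.5 kcal/mol in electronic energy above the separated molecules at ωB97M-V/def2-TZVP//B3LYP-D3(BJ)/def2-SVP in the gas phase.

That figure belongs to one method, and the same saddle point can be handed to others. Here are four of them side by side: keeping the structures of the saddle point and of the minima on both sides as B3LYP-D3(BJ)/def2-SVP gave them, the barrier in electronic energy above the separated molecules in the gas phase is 9.0 kcal/mol at B3LYP-D3(BJ)/def2-SVP, 15.1 kcal/mol at M06-2X/def2-TZVP, 16.9 kcal/mol at ωB97X-D/6-311+G(d,p) and 15.5 kcal/mol at ωB97M-V/def2-TZVP. Now compare each method with the one that supplied the geometries. For the first of these comparisons, in electronic energy in the gas phase, the change from B3LYP-D3(BJ)/def2-SVP to M06-2X/def2-TZVP//B3LYP-D3(BJ)/def2-SVP raises the barrier, counted from the separated molecules, by 6.1 kcal/mol. For the second, in electronic energy in the gas phase, the change from B3LYP-D3(BJ)/def2-SVP to ωB97X-D/6-311+G(d,p)//B3LYP-D3(BJ)/def2-SVP raises the barrier, counted from the separated molecules, by 7.9 kcal/mol.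

Where does the step lead? The drawn product `C[C:9]1(C)[S:1][C@@H:8]2[CH:7]=[CH:4][C@H:5]1C2(C)C` has C4-C7 as its one double bond, and C5 and C8 are still joined through the carbon with the two methyl groups. S1 and C9 now link those same two atoms by a second route.

This step has a -16.3 kcal/mol reaction energy in electronic energy between the minima at the two ends of the path at B3LYP-D3(BJ)/def2-SVP in the gas phase. It has a -20.3 kcal/mol reaction energy in electronic energy between the minima at the two ends of the path at ωB97M-V/def2-TZVP//B3LYP-D3(BJ)/def2-SVP in the gas phase.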